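`CCC(=O)C(C)(C)[C:1]#[CH:7].C[S:3][OH:5]>>CCC(=O)C(C)(C)/[CH:1]=[CH:7]/[S@:3](C)=[O:5]`

`CC(C)(C(F)(F)F)[C:1]#[CH:7].C[S:3][OH:5]>>CC(C)(C(F)(F)F)/[CH:1]=[CH:7]/[S@:3](C)=[O:5]`

The two reactions shown share their class: either one, taken from left to right as drawn, is a syn addition of a sulfenic acid to an alkyne over five centres, giving the vinyl sulfoxide.

In the propanoyl member and the trifluoromethyl member alike, the left-hand side holds a terminal alkyne, with C1 triply bonded to C7, and the same sulfenic acid, in which S3 carries a methyl group and O5, and O5 carries H5. The right-hand side of each is a single molecule, the vinyl sulfoxide. It has two bonds that the left-hand side lacks: C7-S3 forms, joining the sulfur to the terminal carbon of the alkyne, and C1-H5 forms, placing the acid's hydrogen on the internal carbon. O5-H5 breaks. C1-C7, triple on the left-hand side, is double on the right-hand side, and the sulfur-oxygen bond, single on the left-hand side, is drawn double on the right-hand side. The one group that is changed hangs on the quaternary carbon attached to C1: a propanoyl group in the propanoyl member, a trifluoromethyl group in the trifluoromethyl member. That places it further off from the reacting atoms, one carbon away from C1, on both sides of each reaction.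

The same structures, those optimised in the gas phase, are used in both media; right-hand side less left-hand side, taken between the separate, relaxed molecules of the two sides: that is either member's reaction energy; what is compared throughout is the electronic reaction energy at B3LYP-D3(BJ)/def2-SVP; lower means more negative or less positive, and a lower member is named only where the two differ by more than 1.0 kcal/mol. In the gas phase the propanoyl member shows a reaction energy of -25.5 kcal/mol, the trifluoromethyl member one of -27.0 kcal/mol, so that the trifluoromethyl member lies 1.5 kcal/mol lower. For the reaction energy in a conductor-like polarizable continuum model of acetonitrile the calculation returns -25.7 kcal/mol for the propanoyl member and -27.2 kcal/mol for the trifluoromethyl member, so that the trifluoromethyl member lies 1.5 kcal/mol lower. The trifluoromethyl member's reaction energy less the propanoyl member's equals the energy of an exchange on paper, in which the trifluoromethyl member's reaction runs forwards and the propanoyl member's backwards. Putting the conductor-like model of acetonitrile in place of the gas phase shifts the propanoyl member's reaction energy by -0.2 kcal/mol and the trifluoromethyl member's by -0.2 kcal/mol: the difference stays at -1.5 kcal/mol, the same to the tenth. For 217 pairs from 172 reactions of the class, the median shift of a reaction energy is 0.7 kcal/mol in size, the median change of a difference 0.5 kcal/mol; eight in ten differences change by 0.9 kcal/mol or less; ranking is possible in the gas phase for 144 pairs: in the conductor-like model of acetonitrile the ranking comes out the same in 133, opposite in none, too close to call in 11; that count includes this pair. If a further pair from the class is to be judged, the difference in the gas phase serves as the estimate in the conductor-like model of acetonitrile, to within 0.9 kcal/mol eight times out of ten; in 133 of the 144 ranked pairs the lower member stays the same; for a single reaction energy the median shift is 0.7 kcal/mol, above the difference's 0.5 kcal/mol yet under two times that; the accuracy of the continuum model is not what these counts test. In this pair the difference is the same to the tenth at both settings, within the rule's 0.9 kcal/mol; in the gas phase as in the conductor-like model of acetonitrile, the lower reaction energy belongs to the trifluoromethyl member.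

How often such an estimate holds was counted on some computed cases of the class; for further cases it may hold less often.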